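How far along its path does the saddle point lie when this bicyclic molecule gives off dinitrogen, and how does that compare with other steps of its kind?

At the reactant end of the path, before any bond has started to change, there is one molecule, and the whole step as drawn runs `COC(=O)[C@]1(OC(C)=O)C[C@:3]2(C)[N:4]=[CH:9][C@H:2]1[N:5]=[N:6]2>>COC(=O)[C@]1(OC(C)=O)C[C:3](C)=[N:4][CH:9]=[CH:2]1.[N:5]#[N:6]`. As drawn, from left to right, this step is a retro-Diels-Alder loss of dinitrogen from the bicyclic adduct of an azine and an alkene.

Let us read the reactant atom by atom. C2 and C3 are the two bridgeheads, and three bridges of two atoms each join them. One bridge is N5 and N6, doubly bonded to each other. The second is N4 and C9, also doubly bonded to each other, with N4 attached to C3 and C9 attached to C2. The third is a methylene carbon attached to C3 and a quaternary carbon attached to C2. Any two of these bridges, with the bridgeheads, make up a six-membered ring.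

Now look at what each reacting atom carries. C3 bears a methyl group, and its other three neighbours are N4, N6 and the methylene carbon. C2 bears one hydrogen, and its other three neighbours are N5, C9 and the quaternary carbon. That quaternary carbon, next to C2, bears a methyl ester group and an acetoxy group. C9 bears one hydrogen.

Next, the bonds. Two bonds break: C3-N6 and N5-C2. These two cuts free the N5 and N6 bridge as dinitrogen, and N6-N5 rises to a triple bond. In the remaining skeleton, the drawn double bond moves on both sides of C9 and N4. C3-N4 rises to a double bond, C9-N4 drops to a single bond, and C2-C9 rises to a double bond.

What remains is a single six-membered ring of N4, C3, the methylene carbon, the quaternary carbon, C2 and C9. N4 is its one nitrogen, and C3 keeps its methyl group. The quaternary carbon still carries the methyl ester group and the acetoxy group, and it stands between C2 and the methylene carbon.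

How far a bond has come means the share that it has made of its change in Wiberg bond order between the path's two ends; energies are electronic, at B3LYP-D3(BJ)/def2-SVP, in the gas phase, counted from the minimum at the reactant end of the path. 6.9 kcal/mol up to the saddle point, -36.9 kcal/mol from end to end of the path. The saddle point in numbers: C3-N6 1.80 Å (bond order 0.58) and N5-C2 1.85 Å (bond order 0.57). The 376 steps of its class, computed alike, have a median of 39% for how far the two breaking bonds have come at the saddle point, and eight of ten lie between 36% and 42%; here it is 38% on the mean: this step lies inside that span. Halved at the median of their reaction energies, -35.3 kcal/mol, these steps show a median of 38% at the saddle points of the more downhill half and of 39% in the other half: within a point of each other: in this class the two halves do not part; this step is of the more downhill half. Three classes computed alike, in the order of their median reaction energies, each with that median and with the median of how far the bonds have come at its saddle points: this step's class, 376 steps: -35.3 kcal/mol, 39%; a 1,3-dipolar cycloaddition of a nitrone to a thiocarbonyl group, 32 steps: -15.2 kcal/mol, 34%; a [1,5]-sigmatropic shift of a silyl group around a cyclopentadiene ring, 218 steps: +1.8 kcal/mol, 51%. A next step of this step's class has 3 points to allow for around the class's median: eight of ten or more of its steps keep within that.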